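How high a barrier stands between the two ends of `CC(C)O[CH2:8][C:3][O:1]C>>CC(C)O/[CH:8]=[CH:3]/[O:1]C`? As drawn, from left to right, this step is a 1,2-shift of hydrogen in a singlet carbene.

Let us take our time with the drawing on the board before we touch any energy. On the left, C3 is bonded to two atoms: O1 of the methoxy group, and C8. C8 carries the isopropoxy oxygen, H8 and one further hydrogen. On the right, C3 and C8 each bear one oxygen and one hydrogen. Reading the two sides against each other, we see that H8-C8 breaks, H8-C3 forms, and C8-C3 rises to a double bond. The moving atom is a hydrogen, and it has one neighbouring carbon to reach.

That leaves us with some open questions. Where does H8 stand between its two carbons at the saddle point? What happens in the rest of the C8-C3 unit meanwhile? And does the oxygen on C3 take any part?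

We begin with the geometry. The optimised saddle point has a single imaginary frequency of 1116i cm-1. Between the two carbons we find H8-C3 at 1.35 Å and H8-C8 at 1.34 Å at the transition state. For scale, we write beside these an H8-C8 distance of 1.12 Å at the reactant end of the path and an H8-C3 distance of 1.09 Å at the product end of the path.

Distances alone leave us short of a yardstick for the bonds, and here by bond order is meant the Wiberg bond order in the IAO basis, by charge the IAO charge, at B3LYP-D3(BJ)/def2-SVP. How far has each bond come, then? H8-C3 has made 45% of its change in bond order at the transition state, and H8-C8 has made 49% of its change in bond order. At the transition state, H8-C8 and H8-C3 are about equally far along. Where does that put the saddle point on the way across? This is a central transition state, and along the path the bonds change in one stage.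

Now the carbon skeleton. The right-hand drawing has a double bond between C8 and C3, and the saddle point has a C8-C3 bond order of 1.32 at the transition state. The oxygen question comes next. The drawing shows O1-C3 as single on both sides, and the calculation finds an O1-C3 bond order of 1.17.

Which way does charge move as the hydrogen crosses? We set each atom beside itself. H8 has 0.10 e on H8 at the reactant end of the path and 0.19 e on H8 at the transition state. The carbon it departs from, C8, has -0.07 e on C8 at the reactant end of the path and 0.04 e on C8 at the transition state. The carbon it arrives at, C3, has -0.01 e on C3 at the reactant end of the path and -0.17 e on C3 at the transition state.

That brings us back to our opening question, the height of the climb. The setting, unless another is named: electronic energy with zero-point energy, B3LYP-D3(BJ)/def2-TZVP//B3LYP-D3(BJ)/def2-SVP, the gas phase, with a barrier measured from the minimum at the reactant end of the path. For this step the calculation gives a barrier of 15.6 kcal/mol in electronic energy with zero-point energy above the minimum at the reactant end of the path at B3LYP-D3(BJ)/def2-TZVP//B3LYP-D3(BJ)/def2-SVP in the gas phase. And where does the step end? Beyond the saddle point lies the product, with a reaction energy that comes to -46.4 kcal/mol in electronic energy with zero-point energy between the minima at the two ends of the path at B3LYP-D3(BJ)/def2-TZVP//B3LYP-D3(BJ)/def2-SVP in the gas phase.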